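The question: for the step `C1CC[S:3]C1.N#Cc1ccc([CH2:8][Br:6])cc1>>N#Cc1ccc([CH2:8][S+:3]2CCCC2)cc1.[Br-:6]`, how high is the barrier, how long are the two changing bonds at the transition state, and what does that transition state look like?

The forecaster could see the structures, the bonds that change, the level, the medium and what was asked; it could see no number of the calculation. As drawn, from left to right, this step is a bimolecular alkylation of a sulfide by an alkyl halide to a sulfonium salt. Partner A is `C1CC[S:3]C1`, which bears S3, and partner B is `N#Cc1ccc([CH2:8][Br:6])cc1`, which bears Br6 and C8. Partner A is a saturated five-membered ring holding one sulfur atom. In partner B a benzene ring carries a cyano group para to the methylene carbon C8, and C8 bears Br6. S3-C8 forms and C8-Br6 breaks. The product side shows a sulfonium cation and a bromide anion.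

The forecaster pictured sulfur attacking C8 from the side opposite the bromine. The forecaster reasoned that charge would be created from neutral partners and that a polar continuum should stabilise the transition state. The forecaster argued that the benzylic position should lower the barrier relative to a simple alkyl bromide. The forecaster expected the para cyano group to have a small effect. Sulfur should be a soft nucleophile well matched to displacing bromide. The forecaster judged that these points would fix its estimate of the barrier. Both changing bonds should be stretched at the transition state. The forecaster expected C8-Br6 to be stretched somewhat more than S3-C8 since bromide should leave readily. The forecaster concluded that the transition state would be central.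

The energy comes next. Unless something else is named, an energy here is an electronic energy at ωB97M-V/def2-TZVP on geometries from B3LYP-D3(BJ)/ma-def2-SVP (with p functions on hydrogen) in a conductor-like polarizable continuum model of acetonitrile, and a barrier is counted from the separated molecules; the geometries were optimised in that medium too. Keeping the structures of the saddle point and of the minima on both sides as B3LYP-D3(BJ)/ma-def2-SVP (with p functions on hydrogen) gave them, the barrier in electronic energy above the separated molecules in a conductor-like polarizable continuum model of acetonitrile is 2.6 kcal/mol at B3LYP-D3(BJ)/ma-def2-SVP (with p functions on hydrogen), 4.0 kcal/mol at B3LYP-D3(BJ)/def2-TZVP, 12.5 kcal/mol at M06-2X/def2-TZVP, 8.1 kcal/mol at PBE0-D3(BJ)/def2-TZVP and 12.4 kcal/mol at ωB97M-V/def2-TZVP. The blind forecast of 18.0 kcal/mol for the barrier in electronic energy above the separated molecules at ωB97M-V/def2-TZVP//B3LYP-D3(BJ)/ma-def2-SVP (with p functions on hydrogen) in a conductor-like polarizable continuum model of acetonitrile lies 5.6 kcal/mol over the calculated value. Going from the gas phase to a conductor-like polarizable continuum model of acetonitrile at B3LYP-D3(BJ)/ma-def2-SVP (with p functions on hydrogen), both on the geometries optimised in a conductor-like polarizable continuum model of acetonitrile, in electronic energy, lowers the barrier, counted from the separated molecules, by 9.1 kcal/mol. Across the whole step the calculation has a reaction energy of -6.9 kcal/mol in electronic energy between the separate, relaxed molecules of the two sides at ωB97M-V/def2-TZVP//B3LYP-D3(BJ)/ma-def2-SVP (with p functions on hydrogen) in a conductor-like polarizable continuum model of acetonitrile.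

The saddle point has a single imaginary frequency of 285i cm-1. For the forming bond the path has an S3-C8 distance of 1.86 Å at the product end of the path and an S3-C8 distance of 2.58 Å at the transition state. The forecast of 2.40 Å for S3-C8 is 0.18 Å shorter than the calculated value. For the breaking bond the optimised structures have a C8-Br6 distance of 2.01 Å at the reactant end of the path and a C8-Br6 distance of 2.60 Å at the transition state. The forecast of 2.45 Å for C8-Br6 is 0.15 Å shorter than the calculated value and counts as a hit.

The look of the transition state comes last. Charges are IAO charges and bond orders are Wiberg bond orders in the IAO basis, at B3LYP-D3(BJ)/ma-def2-SVP (with p functions on hydrogen). On the sulfur the structures carry -0.02 e on S3 at the reactant end of the path and 0.21 e on S3 at the transition state. The bromine carries -0.14 e on Br6 at the reactant end of the path and -0.65 e on Br6 at the transition state. Partner A has given up 0.33 e of charge at the transition state, and partner B has taken up 0.33 e of charge at the transition state. The two bonds in question carry a bond order of 0.33 for S3-C8 at the transition state and a bond order of 0.38 for C8-Br6. S3-C8 has covered 34% of the way to its product bond order, and C8-Br6 has covered 59% of the way to its product bond order. S3-C8 makes up 52% of the stretching of the two forming and breaking bonds in the imaginary mode, and C8-Br6 makes up 48% of the stretching of the two forming and breaking bonds in the imaginary mode. At the transition state, C8-Br6 is further along than S3-C8. Along the path the bonds change in one stage. On average the two forming and breaking bonds stand at 47% of their change in bond order at the transition state. The blind forecast that the transition state would be central holds: the transition state is central.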